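`C[c:1]1o[c:4](=O)[o:9][cH:6]1`

Both reactants are five-membered rings in which C4, bearing an exocyclic oxygen, lies between two ring oxygens, and C1 and C6 are joined to each other. In `C[c:1]1o[c:4](=O)[o:9][cH:6]1` C1 bears a methyl group and C6 a hydrogen. In `C[c:6]1[o:9][c:4](=O)o[c:1]1C` C1 and C6 each bear a methyl group. The drawn step is `C[c:1]1o[c:4](=O)[o:9][cH:6]1>>C[C@:1]1([CH:6]=[O:9])O[C:4]1=O` for the hydrogen member and `C[c:6]1[o:9][c:4](=O)o[c:1]1C>>C[C:6](=[O:9])[C:1]1(C)O[C:4]1=O` for the methyl member. C4-O9 breaks and C4-C1 forms, which closes a three-membered ring. C6-O9 rises to a double bond and C1-C6 drops to a single bond. The reacting atoms make up a ring of four atoms at the transition state. The varied group thus sits on C6, an atom bonded to the departing O9 and to C1, and it is the carbon of the new carbonyl group.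

The forecaster reasoned that C6 would take on partial carbonyl and partial cationic character as O9 leaves C4. It reasoned that a methyl group on C6 would stabilise both, by electron donation and by giving a ketone where the hydrogen gives an aldehyde. The forecaster assumed that this stabilisation would carry over into the barrier. The methyl member was therefore expected to have the easier climb, by some margin.

For the energies, the level is ωB97M-V/def2-TZVP//B3LYP-D3(BJ)/def2-SVP in the gas phase and the energies are given in electronic energy, unless something else is named; a barrier is counted from the minimum at the reactant end of the path. The calculation gives the following effect of the change: the barrier in electronic energy above the minimum at the reactant end of the path at ωB97M-V/def2-TZVP//B3LYP-D3(BJ)/def2-SVP in the gas phase of the methyl member lies 1.4 kcal/mol below that of the hydrogen member. On the order of the two members: the blind forecast that the methyl member would have the lower barrier holds: the barrier in electronic energy above the minimum at the reactant end of the path at ωB97M-V/def2-TZVP//B3LYP-D3(BJ)/def2-SVP in the gas phase for the hydrogen member, 68.0 kcal/mol, is higher than that for the methyl member, 66.6 kcal/mol. On the size of the difference: the blind forecast of 2.0 kcal/mol for the gap by which the methyl member would lie below the other, both barriers taken in electronic energy above the minimum at the reactant end of the path at ωB97M-V/def2-TZVP//B3LYP-D3(BJ)/def2-SVP in the gas phase, came out 0.6 kcal/mol too large, which counts as a hit.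

The end of the step comes next, where the calculation finds that the reaction energy in electronic energy between the minima at the two ends of the path at ωB97M-V/def2-TZVP//B3LYP-D3(BJ)/def2-SVP in the gas phase for the hydrogen member, 34.1 kcal/mol, is higher than that for the methyl member, 32.0 kcal/mol.

Now the transition states themselves. For what concerns bond change, the bond orders are of Wiberg's kind, in the IAO basis, at B3LYP-D3(BJ)/def2-SVP. The varied group stands next to O9. The bond to ask about is C4-O9, and the calculation finds that the share of its change in bond order that C4-O9 has made at the transition state of the hydrogen member, 81%, is larger than that at the transition state of the methyl member, 75%. For the closing bond, the share of its change in bond order that C4-C1 has made at the transition state of the methyl member, 37%, is larger than that at the transition state of the hydrogen member, 31%. Within each member, at the transition state of the hydrogen member, C4-C1 is less advanced than C4-O9, and C4-O9 is further along than C4-C1 at the transition state of the methyl member. As to the place on the path, the calculation finds that the transition state is central in both members. In distances, the calculation gives that C4-C1 at the transition state of the methyl member, 1.86 Å, is shorter than that bond at the transition state of the hydrogen member, 1.93 Å.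

And the length of the breaking bond at the transition state?

In this pair the lower barrier in electronic energy above the minimum at the reactant end of the path at ωB97M-V/def2-TZVP//B3LYP-D3(BJ)/def2-SVP in the gas phase goes with the shorter C4-O9 distance at the transition state.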